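Notes on sulfur dioxide leaving `O=[S:4]1(=O)[CH2:5][CH:7]=[C:1](c2ccccn2)[CH2:8]1`. The drawn molecule is a five-membered ring holding one sulfur. S4 carries two oxo oxygens, and C5 and C8 are the methylene carbons bonded to it. C7 bears one hydrogen and is double bonded to C1, and C1 carries the pyridyl group. C5-S4 and C8-S4 break. C5-C7 rises to a double bond, C1-C8 rises to a double bond, and C7-C1 drops to a single bond. The products are sulfur dioxide and the diene `C=CC(=C)c1ccccn1`.

The forecaster pictured both bonds to sulfur breaking in a single event. It reasoned that this cleavage in a five-membered ring should be costly. It expected conjugation from the pyridyl group to develop partly at the saddle point and trim the barrier. The forecaster judged the overall trade to be two carbon-sulfur bonds for one extra carbon-carbon pi bond plus free sulfur dioxide. It expected the electronic reaction energy to land on the uphill side, with the conjugated diene helping.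

Time for numbers. For these notes, energies are given in electronic energy at ωB97M-V/def2-TZVP//B3LYP-D3(BJ)/def2-SVP in the gas phase, unless something else is named, and a barrier is counted from the reactant at its lowest located minimum. The calculation finds a 34.8 kcal/mol barrier in electronic energy above the reactant at its lowest located minimum at ωB97M-V/def2-TZVP//B3LYP-D3(BJ)/def2-SVP in the gas phase. The blind forecast of 34.0 kcal/mol for the barrier in electronic energy above the reactant at its lowest located minimum at ωB97M-V/def2-TZVP//B3LYP-D3(BJ)/def2-SVP in the gas phase came out 0.8 kcal/mol too low, which counts as a hit.

Now the kinds of energy, one at a time. Zero-point energy brings a 32.9 kcal/mol barrier in electronic energy with zero-point energy above the reactant at its lowest located minimum at ωB97M-V/def2-TZVP//B3LYP-D3(BJ)/def2-SVP in the gas phase. Enthalpy comes next, with a 33.3 kcal/mol barrier in enthalpy above the reactant at its lowest located minimum at ωB97M-V/def2-TZVP//B3LYP-D3(BJ)/def2-SVP in the gas phase. The free energy of activation is the free energy of the saddle point minus that of the reactant, the quantity that enters a rate expression. The harmonic treatment gives a 32.3 kcal/mol barrier in free energy (harmonic, 1 atm) above the reactant at its lowest located minimum at ωB97M-V/def2-TZVP//B3LYP-D3(BJ)/def2-SVP in the gas phase. The Grimme treatment of the low modes gives a 32.5 kcal/mol barrier in free energy (low modes after Grimme, 1 atm) above the reactant at its lowest located minimum at ωB97M-V/def2-TZVP//B3LYP-D3(BJ)/def2-SVP in the gas phase. The other standard state gives a 32.5 kcal/mol barrier in free energy (low modes after Grimme, 1 M) above the reactant at its lowest located minimum at ωB97M-V/def2-TZVP//B3LYP-D3(BJ)/def2-SVP in the gas phase.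

Where does the count start? The end of the path itself is a second starting point. From that one the calculation has a 34.9 kcal/mol barrier in electronic energy above the minimum at the reactant end of the path at ωB97M-V/def2-TZVP//B3LYP-D3(BJ)/def2-SVP in the gas phase.

Last, the two sides of the reaction. Here the separated products give a reaction energy in electronic energy between the separate, relaxed molecules of the two sides at ωB97M-V/def2-TZVP//B3LYP-D3(BJ)/def2-SVP in the gas phase that comes to 21.1 kcal/mol. The blind forecast of 6.0 kcal/mol for the reaction energy in electronic energy between the separate, relaxed molecules of the two sides at ωB97M-V/def2-TZVP//B3LYP-D3(BJ)/def2-SVP in the gas phase came out 15.1 kcal/mol too low.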